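`[CH:6]#[N+:2][O-:7].O=C1CCC[CH:4]=[C:5]1F`

Two bonds have to be made: C6-C4 forms between the carbon end of `[CH:6]#[N+:2][O-:7]` and the ring alkene carbon that bears a hydrogen, and O7-C5 forms between the oxygen end and the alkene carbon that bears the fluorine. As drawn, no bond breaks outright. C6-N2 drops to a double bond, and C4-C5 drops to a single bond. The second reactant, `O=C1CCC[CH:4]=[C:5]1F`, is a six-membered ring in which C5 stands next to the ketone carbon. In the product `O=C1CCC[C@@H:4]2[CH:6]=[N:2][O:7][C@:5]12F` a new ring is fused onto the old one along C4-C5, and both of these carbons have become stereocentres. At the saddle point the reacting atoms form a ring of five atoms: C6, N2, O7, C5 and C4. The saddle point and the minima on both sides were optimised at B3LYP-D3(BJ)/def2-SVP in the gas phase; every other level enters as a single point on those structures. Three questions are open. How high is the barrier at the level of the optimisation? What does each of the other levels give for it? By how much does each differ from the starting value? One convention comes before the energies: unless something else is named, an energy here is an electronic energy at B3LYP-D3(BJ)/def2-SVP in the gas phase, and a barrier is counted from the separated molecules. For the approach of the two molecules the calculation finds a 9.2 kcal/mol barrier in electronic energy above the separated molecules at B3LYP-D3(BJ)/def2-SVP in the gas phase. The closure of the new ring comes with a -42.7 kcal/mol reaction energy in electronic energy between the separate, relaxed molecules of the two sides at B3LYP-D3(BJ)/def2-SVP in the gas phase. The other basis set under the same functional is taken next, and it yields a 7.5 kcal/mol barrier in electronic energy above the separated molecules at B3LYP-D3(BJ)/6-31G(d)//B3LYP-D3(BJ)/def2-SVP in the gas phase. Against the level of the optimisation, going from B3LYP-D3(BJ)/def2-SVP to B3LYP-D3(BJ)/6-31G(d)//B3LYP-D3(BJ)/def2-SVP, in electronic energy in the gas phase, lowers the barrier, counted from the separated molecules, by 1.7 kcal/mol. The reaction energy there is a -47.1 kcal/mol reaction energy in electronic energy between the separate, relaxed molecules of the two sides at B3LYP-D3(BJ)/6-31G(d)//B3LYP-D3(BJ)/def2-SVP in the gas phase. The next level on the list returns a 9.3 kcal/mol barrier in electronic energy above the separated molecules at PBE0-D3(BJ)/def2-SVP//B3LYP-D3(BJ)/def2-SVP in the gas phase. In this case going from B3LYP-D3(BJ)/def2-SVP to PBE0-D3(BJ)/def2-SVP//B3LYP-D3(BJ)/def2-SVP, in electronic energy in the gas phase, moves the barrier, counted from the separated molecules, by 0.1 kcal/mol, which counts as about the same. It is accompanied by a -49.2 kcal/mol reaction energy in electronic energy between the separate, relaxed molecules of the two sides at PBE0-D3(BJ)/def2-SVP//B3LYP-D3(BJ)/def2-SVP in the gas phase. Two levels share the next functional. With the basis set of the optimisation the computed value is a 13.2 kcal/mol barrier in electronic energy above the separated molecules at ωB97X-D/def2-SVP//B3LYP-D3(BJ)/def2-SVP in the gas phase. Here going from B3LYP-D3(BJ)/def2-SVP to ωB97X-D/def2-SVP//B3LYP-D3(BJ)/def2-SVP, in electronic energy in the gas phase, raises the barrier, counted from the separated molecules, by 4.0 kcal/mol. With the other basis set the single points lead to a 16.1 kcal/mol barrier in electronic energy above the separated molecules at ωB97X-D/def2-TZVP//B3LYP-D3(BJ)/def2-SVP in the gas phase. For that pairing, going from B3LYP-D3(BJ)/def2-SVP to ωB97X-D/def2-TZVP//B3LYP-D3(BJ)/def2-SVP, in electronic energy in the gas phase, raises the barrier, counted from the separated molecules, by 6.9 kcal/mol. The two reaction energies are a -49.5 kcal/mol reaction energy in electronic energy between the separate, relaxed molecules of the two sides at ωB97X-D/def2-SVP//B3LYP-D3(BJ)/def2-SVP in the gas phase and a -45.2 kcal/mol reaction energy in electronic energy between the separate, relaxed molecules of the two sides at ωB97X-D/def2-TZVP//B3LYP-D3(BJ)/def2-SVP in the gas phase. One level remains, and its single points amount to a 16.8 kcal/mol barrier in electronic energy above the separated molecules at M06-2X/def2-TZVP//B3LYP-D3(BJ)/def2-SVP in the gas phase. The formation of the product carries a -47.0 kcal/mol reaction energy in electronic energy between the separate, relaxed molecules of the two sides at M06-2X/def2-TZVP//B3LYP-D3(BJ)/def2-SVP in the gas phase. As for the difference in the barrier, going from B3LYP-D3(BJ)/def2-SVP to M06-2X/def2-TZVP//B3LYP-D3(BJ)/def2-SVP, in electronic energy in the gas phase, raises the barrier, counted from the separated molecules, by 7.6 kcal/mol.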